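`[CH:4]#[N+:1][CH2-:6].N#CC[CH:7]=[CH2:2]>>N#CC[C@H:7]1[CH:4]=[N:1][CH2:6][CH2:2]1`

`[CH:4]#[N+:1][CH2-:6].CC(=O)O[CH:7]=[CH2:2]>>CC(=O)O[C@@H:7]1[CH:4]=[N:1][CH2:6][CH2:2]1`

The two reactions drawn here belong to one class: read from left to right, each is a 1,3-dipolar cycloaddition of a nitrile ylide to an alkene.

The single change between the two structures is the group on C7: the cyanomethyl member carries a methylene group bearing a cyano group there, and the acetoxy member carries an acetoxy group, attached through its oxygen. The alkene is allyl cyanide in the cyanomethyl member and vinyl acetate in the acetoxy member; in each, C7 is double-bonded to the terminal methylene carbon C2. The nitrile ylide is the same in both: C4 is triply bonded to N1, which bears the positive charge, and N1 is bonded to C6, a methylene end bearing the negative charge. In both members, two bonds form, C4-C7 and C6-C2, while C4-N1 drops to a double bond and C7-C2 drops to a single bond. The changed group therefore sits directly on an atom that gains a bond. Each product is a five-membered ring of C7, C4, N1, C6 and C2 with one carbon-nitrogen double bond, and the group remains on C7.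

All barriers here come from one level, B3LYP-D3(BJ)/def2-SVP, in the gas phase; each structure is optimised at B3LYP-D3(BJ)/def2-SVP, and the harmonic frequencies are computed on it at the same level; for either member a barrier is the height above the separated molecules; no lower barrier is named where the two lie within 1.0 kcal/mol; to get the zero-point-corrected energy, the harmonic vibrations' zero-point energy is added to the electronic energy.

In electronic energy the barrier is 2.4 kcal/mol for the cyanomethyl member and 4.8 kcal/mol for the acetoxy member; the gap is 2.4 kcal/mol, and the lower barrier is the cyanomethyl member's.

In the zero-point-corrected energy, the cyanomethyl member has a barrier of 4.1 kcal/mol and the acetoxy member one of 6.3 kcal/mol; the gap is 2.2 kcal/mol, and the lower barrier is the cyanomethyl member's.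

Going from electronic energy to the zero-point-corrected energy, the barrier of the cyanomethyl member moves by +1.7 kcal/mol, that of the acetoxy member by +1.5 kcal/mol; with its sign, as the acetoxy member's barrier less the cyanomethyl member's, the gap reads +2.4 kcal/mol and then +2.2 kcal/mol: a move of 0.2 kcal/mol.

Among 84 counted pairs that 96 reactions of the class form, 1.3 kcal/mol is the median size of a barrier's move and 0.1 kcal/mol that of a gap's; eight of ten gaps move by 0.3 kcal/mol or less; of the 57 pairs with a called gap in electronic energy the order is the same in the zero-point-corrected energy for 56, the other way round for none and too close to call for 1; this pair is among those counted.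

Should a further pair of this class come up, the gap in electronic energy carries over to the zero-point-corrected energy as it is, within 0.3 kcal/mol in eight cases of ten; a single barrier is another matter: its median move, 1.3 kcal/mol, is at least twice the gap's, 0.1 kcal/mol; the 0.3 kcal/mol comes from the spread of the gaps' moves and says nothing of the error of the harmonic treatment.

Here the gap moves by 0.2 kcal/mol, which is within the allowance of 0.3 kcal/mol; the order of the two holds, with the cyanomethyl member the lower in electronic energy as in the zero-point-corrected energy.

How often such an estimate holds was counted on some computed cases of the class; for further cases it may hold less often.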